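`CC(C)[N+:7](=[CH2:4])[C-:2](C#N)[C:6](C#N)=[O:5]`

One group is all that separates the two molecules on the board: on C6, one carries a cyano group and the other a propyl group. Take the cyano member as the reaction drawn, `CC(C)[N+:7](=[CH2:4])[C-:2](C#N)[C:6](C#N)=[O:5]>>CC(C)[N:7]1[CH2:4][O:5][C:6](C#N)=[C:2]1C#N`, and put the propyl reactant, `C=[N+]([C-](C#N)C(=O)CCC)C(C)C`, beside it.

What can you read off these drawings? Each reactant has a methylene end, C4, double-bonded to the positively charged nitrogen N7. N7 is also bonded to C2, the carbon drawn with the negative charge. C2 carries a cyano group of its own and is bonded to C6, the carbonyl carbon, whose oxygen is O5. The one new bond is C4-O5, and the atoms C4, N7, C2, C6 and O5 already stand in a chain, so a ring closes. In the same step N7-C4 drops to a single bond, C6-O5 drops to a single bond and C2-C6 rises to a double bond.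

Where does the changed group stand relative to all this? It stands on C6, right beside O5, the atom that takes up the new bond. That leaves you with two questions: what does the swap on C6 do to the barrier, and what does each transition state look like?

Start with the energy. Here the level is ωB97M-V/def2-TZVP//B3LYP-D3(BJ)/def2-SVP in the gas phase, energies are told in electronic energy and a barrier is measured from the reactant at its lowest located minimum, save where something else is named. For this pair, going from the propyl member to the cyano member raises the barrier in electronic energy above the reactant at its lowest located minimum at ωB97M-V/def2-TZVP//B3LYP-D3(BJ)/def2-SVP in the gas phase by 2.6 kcal/mol, from 5.4 kcal/mol to 8.0 kcal/mol.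

Now turn to the two transition states, and judge for yourself what you see in them. Charges are IAO charges and bond orders are Wiberg bond orders in the IAO basis, at B3LYP-D3(BJ)/def2-SVP. Where on the path do they stand? The transition state is early in both members. The bond to ask about now is the new one, C4-O5, with O5 right beside the changed group. How long is it in each member? C4-O5 at the transition state of the cyano member, 1.99 Å, is shorter than that bond at the transition state of the propyl member, 2.03 Å. What charge does O5 carry there? The charge on O5 at the transition state of the propyl member, -0.45 e, is more negative than that at the transition state of the cyano member, -0.42 e. And C4, at the other end of the forming bond? The charge on C4 at the transition state of the propyl member, -0.02 e, and that at the transition state of the cyano member, 0.00 e, are about the same.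

Where does the step end, once the ring has closed? The reaction energy in electronic energy between the reactant and the product, each at its lowest located minimum at ωB97M-V/def2-TZVP//B3LYP-D3(BJ)/def2-SVP in the gas phase for the cyano member, -6.7 kcal/mol, is higher than that for the propyl member, -11.1 kcal/mol.

Now lay another pair of barriers beside the first, and see for yourself how far the effect hangs on the method. The barrier in electronic energy above the reactant at its lowest located minimum at B3LYP-D3(BJ)/def2-SVP in the gas phase for the propyl member, 7.1 kcal/mol, is lower than that for the cyano member, 9.7 kcal/mol.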